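In `C[S@@+:2]([CH2-:9])[CH2:7][CH2:5]c1ccc(Br)cc1>>C[S:2][CH3:9].Brc1ccc([CH:5]=[CH2:7])cc1`, three drawn bonds change: H5-C9 forms, while H5-C5 and C7-S2 break. In the reactant, C9 carries the formal negative charge and S2 the formal positive charge, and S2 also bears a methyl group. H5 stands on C5, the carbon that carries the bromophenyl ring, and C7 links C5 to S2. The products are the sulfide `C[S:2][CH3:9]`, where the former H5 stands on C9, and the alkene `[CH2:7]=[CH:5]c1ccc(Br)cc1`, where C5-C7 rises to a double bond. The step drawn here, read from left to right, is an alpha',beta elimination of a free sulfonium ylide over five centres, the ylide carbon taking the beta hydrogen, giving an alkene and a sulfide.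

How high is the saddle point of this step, how much energy separates its two sides, and how far do these numbers differ from level to level? The saddle point and the minima on both sides were optimised at B3LYP-D3(BJ)/def2-SVP in gas phase, and each other level named here is a single point on those geometries. What follows is electronic energy at B3LYP-D3(BJ)/def2-SVP in the gas phase wherever nothing else is named, with each barrier counted from the reactant at its lowest located minimum. For the geometry's own level, the calculation gives a barrier in electronic energy above the reactant at its lowest located minimum at B3LYP-D3(BJ)/def2-SVP in the gas phase that comes to 9.5 kcal/mol. The step as a whole has a reaction energy of -32.7 kcal/mol in electronic energy between the separate, relaxed molecules of the two sides at B3LYP-D3(BJ)/def2-SVP in the gas phase.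

The next level carries another basis set. Its single point yields a barrier in electronic energy above the reactant at its lowest located minimum at B3LYP/6-31G(d)//B3LYP-D3(BJ)/def2-SVP in the gas phase that comes to 9.9 kcal/mol. Between the two sides it places a reaction energy of -42.9 kcal/mol in electronic energy between the separate, relaxed molecules of the two sides at B3LYP/6-31G(d)//B3LYP-D3(BJ)/def2-SVP in the gas phase. Set against B3LYP-D3(BJ)/def2-SVP, B3LYP/6-31G(d)//B3LYP-D3(BJ)/def2-SVP moves the barrier, counted from the reactant at its lowest located minimum, by 0.4 kcal/mol, which counts as about the same, both in electronic energy in the gas phase.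

Two further levels keep the basis set of the geometry's own level and change the functional. One of them yields a barrier in electronic energy above the reactant at its lowest located minimum at PBE0-D3(BJ)/def2-SVP//B3LYP-D3(BJ)/def2-SVP in the gas phase that comes to 10.0 kcal/mol. Its figure for the whole step is a reaction energy of -27.9 kcal/mol in electronic energy between the separate, relaxed molecules of the two sides at PBE0-D3(BJ)/def2-SVP//B3LYP-D3(BJ)/def2-SVP in the gas phase. Set against B3LYP-D3(BJ)/def2-SVP, PBE0-D3(BJ)/def2-SVP//B3LYP-D3(BJ)/def2-SVP moves the barrier, counted from the reactant at its lowest located minimum, by 0.5 kcal/mol, which counts as about the same, both in electronic energy in the gas phase. The other yields a barrier in electronic energy above the reactant at its lowest located minimum at ωB97X-D/def2-SVP//B3LYP-D3(BJ)/def2-SVP in the gas phase that comes to 12.5 kcal/mol. For the whole step it assigns a reaction energy of -32.3 kcal/mol in electronic energy between the separate, relaxed molecules of the two sides at ωB97X-D/def2-SVP//B3LYP-D3(BJ)/def2-SVP in the gas phase. Set against B3LYP-D3(BJ)/def2-SVP, ωB97X-D/def2-SVP//B3LYP-D3(BJ)/def2-SVP raises the barrier, counted from the reactant at its lowest located minimum, by 3.0 kcal/mol, both in electronic energy in the gas phase.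

The last level changes functional and basis set alike. Its single point yields a barrier in electronic energy above the reactant at its lowest located minimum at ωB97M-V/def2-TZVP//B3LYP-D3(BJ)/def2-SVP in the gas phase that comes to 17.1 kcal/mol. The two sides then stand at a reaction energy of -28.4 kcal/mol in electronic energy between the separate, relaxed molecules of the two sides at ωB97M-V/def2-TZVP//B3LYP-D3(BJ)/def2-SVP in the gas phase. Set against B3LYP-D3(BJ)/def2-SVP, ωB97M-V/def2-TZVP//B3LYP-D3(BJ)/def2-SVP raises the barrier, counted from the reactant at its lowest located minimum, by 7.6 kcal/mol, both in electronic energy in the gas phase.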